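When people quote the barrier of this step, which number do they mean, and how high is it?

Good question, and we can take it slowly, starting from the drawing: `O=c1o[cH:4][cH:2][cH:9][cH:7]1.COC(OC)[CH:1]=[CH2:5]>>COC(OC)[C@H:1]1[C@@H:7]2C(=O)O[C@@H:4]([CH:2]=[CH:9]2)[CH2:5]1`. In `O=c1[cH:7][cH:9][cH:2][cH:4]o1`, C7 stands next to the ring carbonyl carbon, C4 is bonded to the ring oxygen, and C2 and C9 link C4 to C7 along the ring. The partner `[CH2:5]=[CH:1]C(OC)OC` carries a dimethyl acetal group on C1, while C5 is a bare methylene end. Two bonds form, C7-C1 and C4-C5. C1-C5 drops to a single bond, C7-C9 and C2-C4 drop to single bonds, and C9-C2 rises to a double bond, which gives `COC(OC)[C@@H]1C[C@@H]2C=C[C@H]1C(=O)O2`.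

As drawn, from left to right, this step is a Diels-Alder reaction of a 2-pyrone with an alkene.

Before any number, let us ask what one would expect from these structures alone. The forecaster reasoned that the ring would lose its delocalization once C4 and C7 became saturated. It expected that loss to add to the cost of the step. The forecaster judged that the acetal group would give little polar acceleration. It reasoned that the lactone carbonyl would leave the four-carbon chain electron-poor. Neither partner should then activate the other strongly. The step should still run downhill, since two pi bonds would be traded for two sigma bonds. The forecaster expected the lost delocalization and the bridged bicyclic lactone to eat into that gain.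

Now to your question. A barrier means little until we say how it is counted. Energies are given in electronic energy at ωB97M-V/def2-TZVP//B3LYP-D3(BJ)/def2-SVP in the gas phase, unless something else is named, and a barrier is counted from the separated molecules. The calculation gives the step a 19.2 kcal/mol barrier in electronic energy above the separated molecules at ωB97M-V/def2-TZVP//B3LYP-D3(BJ)/def2-SVP in the gas phase. The blind forecast of 27.0 kcal/mol for the barrier in electronic energy above the separated molecules at ωB97M-V/def2-TZVP//B3LYP-D3(BJ)/def2-SVP in the gas phase was 7.8 kcal/mol too high.

That is one number for this saddle point, and it can carry others. The barrier in electronic energy above the separated molecules in the gas phase, always with the saddle point and the minima on both sides as optimised at B3LYP-D3(BJ)/def2-SVP, comes to 14.6 kcal/mol at B3LYP-D3(BJ)/def2-SVP, 19.7 kcal/mol at ωB97X-D/6-311+G(d,p), 21.5 kcal/mol at ωB97X-D/def2-TZVP and 19.2 kcal/mol at ωB97M-V/def2-TZVP. Each of the other two levels can also be set against the level of the geometry. Going from B3LYP-D3(BJ)/def2-SVP to ωB97X-D/6-311+G(d,p)//B3LYP-D3(BJ)/def2-SVP, in electronic energy in the gas phase, raises the barrier, counted from the separated molecules, by 5.1 kcal/mol. Next, going from B3LYP-D3(BJ)/def2-SVP to ωB97X-D/def2-TZVP//B3LYP-D3(BJ)/def2-SVP, in electronic energy in the gas phase, raises the barrier, counted from the separated molecules, by 6.9 kcal/mol.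

Last comes the medium, with two solvents and two continuum models for each. Going from the gas phase to a conductor-like polarizable continuum model of toluene at B3LYP-D3(BJ)/def2-SVP, in electronic energy, moves the barrier, counted from the separated molecules, by 0.2 kcal/mol, which counts as about the same. Next, going from the gas phase to the SMD (solvation model based on density) continuum model of toluene at B3LYP-D3(BJ)/def2-SVP, in electronic energy, moves the barrier, counted from the separated molecules, by 0.1 kcal/mol, which counts as about the same. Then, going from the gas phase to a conductor-like polarizable continuum model of acetonitrile at B3LYP-D3(BJ)/def2-SVP, in electronic energy, moves the barrier, counted from the separated molecules, by 0.4 kcal/mol, which counts as about the same. Finally, going from the gas phase to the SMD (solvation model based on density) continuum model of acetonitrile at B3LYP-D3(BJ)/def2-SVP, in electronic energy, moves the barrier, counted from the separated molecules, by 0.2 kcal/mol, which counts as about the same.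

And where does the step lead? The step shows a reaction energy of -20.4 kcal/mol in electronic energy between the minima at the two ends of the path at B3LYP-D3(BJ)/def2-SVP in the gas phase. It also has a reaction energy of -25.9 kcal/mol in electronic energy between the minima at the two ends of the path at ωB97M-V/def2-TZVP//B3LYP-D3(BJ)/def2-SVP in the gas phase. The calculation adds a reaction energy of -31.0 kcal/mol in electronic energy between the separate, relaxed molecules of the two sides at ωB97M-V/def2-TZVP//B3LYP-D3(BJ)/def2-SVP in the gas phase. The blind forecast of -22.0 kcal/mol for the reaction energy in electronic energy between the separate, relaxed molecules of the two sides at ωB97M-V/def2-TZVP//B3LYP-D3(BJ)/def2-SVP in the gas phase was 9.0 kcal/mol too high.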